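`C[NH:8][NH:9][CH:7](O)[CH2:6]C`

A hydroxyl group and a hydrogen sit on C7, and a methyl group and the hydrogen H8 sit on N8, in the reaction as drawn, `C[NH:8][NH:9][CH:7](O)[CH2:6]C>>C/[N:8]=[NH+:9]\[CH-:7]O.C[CH3:6]`. In this step a carbon-hydrogen bond forms, a carbon-carbon bond breaks, a hydrogen-nitrogen bond breaks and a nitrogen-nitrogen single bond becomes a double bond; the steps of its class, steps that start from one molecule, taken from a public data set and computed anew, all share this pattern of bonds between the same elements. The class takes in which changing bonds share an atom and leaves out all else in a structure; in size the members go up to 10 non-hydrogen atoms.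

For a synthetic chemist this reactant, `C[CH2:6][CH:7](O)[NH:9][NH:8]C`, is an open-chain hydrazine with a different carbon group on each nitrogen. N8 carries the methyl group and H8. N9 carries one hydrogen and is joined to C7. C7 has four different neighbours: N9, the oxygen of the hydroxyl group, C6 and a hydrogen. C6 is a methylene carbon with a methyl group on it. Read along the chain, the reacting atoms run C6, C7, N9, N8, with H8 on N8 at one end and C6 at the other. Two bonds break and one forms: N8-H8 breaks, C7-C6 breaks and C6-H8 forms. One molecule gives two. C6 departs with its methyl group and H8 as ethane, `CC`. The other product, `C/[N:8]=[NH+:9]\[CH-:7]O`, has a new nitrogen-nitrogen double bond, and it is drawn with a positive charge on N9 and a negative charge on C7, which now bears a hydrogen, the hydroxyl group and N9.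

Barriers from the minimum at the reactant end of the path, in electronic energy, in the gas phase, on geometries optimised at B3LYP-D3(BJ)/def2-SVP. At B3LYP/def2-SVP this step's barrier is 63.3 kcal/mol, at B3LYP-D3(BJ)/def2-SVP 63.1 kcal/mol: a move by -0.2 kcal/mol. The 57 steps of its class computed alike show -0.4 kcal/mol in the median for that change, eight of ten between -0.9 kcal/mol and +0.3 kcal/mol: this step lies inside that span. A small median move, -0.4 kcal/mol: the allowance is what to mind; what carries over to a next step computed alike is the barrier at B3LYP/def2-SVP plus the class's median, with an allowance of 0.7 kcal/mol, as an estimate of the barrier at B3LYP-D3(BJ)/def2-SVP: eight of ten or more of the counted steps lay inside. This step's own barriers, 63.3 kcal/mol at B3LYP/def2-SVP and 63.1 kcal/mol at B3LYP-D3(BJ)/def2-SVP, differ by 0.2 kcal/mol; with the median added the sum reads 62.9 kcal/mol and misses by 0.2 kcal/mol: within the allowance. This step is itself among the 57 steps counted. With the geometries unchanged, a better level, ωB97M-V/def2-TZVP, gives this step a barrier of 70.8 kcal/mol.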